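The reactant `N/N=C(\O)[N:1]1[CH2:5][CH2:6]1` is an aziridine, a ring of three atoms made of N1 and the two methylene carbons C5 and C6. Each ring carbon carries only hydrogens. The ring nitrogen N1 bears one substituent outside the ring, a carbon atom that holds a hydroxyl group and is doubly bonded to a nitrogen, which in turn carries an amino group. The product `C=[N+]([CH2-])/C(O)=N/N` keeps this side chain untouched. In the labelled reaction `N/N=C(\O)[N:1]1[CH2:5][CH2:6]1>>N/N=C(\O)[N+:1]([CH2-:5])=[CH2:6]` the bond C5-C6 breaks, and the ring is thereby opened. As drawn, N1 takes a formal positive charge and C5 a formal negative one, and C6-N1 rises to a double bond. The open species is thus drawn as a chain of C5, N1 and C6 with separated charges.

What would one anticipate from these structures alone? The forecaster reasoned that the two ring carbons have no substituent able to spread the negative charge on C5 or to support the iminium end at C6. It reasoned that the open form should therefore lie at an energy well above the closed ring. The forecaster thought that opening the small ring would give some relief, but that this relief would not pay for cutting a carbon-carbon sigma bond and separating charge. The climb was expected to be correspondingly costly. The forecaster argued that the carbon-carbon bond would have to be almost gone before the new pi system around N1 could help, so the saddle point was expected late, near the open form in geometry. The forecaster pictured a stretch of the bond with a conrotatory turn of the two methylene groups as one motion, and it expected no plateau and no second event behind the saddle point.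

The path can now be followed from the ring toward the open chain, and two conventions come first. For the energies, unless something else is named, an energy here is an electronic energy at B3LYP-D3(BJ)/def2-SVP in the gas phase, and a barrier is counted from the minimum at the reactant end of the path. For the bonds, the bond orders are of Wiberg's kind, in the IAO basis. The quantity to watch in the molecule is the separation of the two methylene carbons across the ring. Near the reactant end, at 1% of the stretch of the path in which the bonds change the electronic energy at B3LYP-D3(BJ)/def2-SVP in the gas phase is 11.5 kcal/mol above the minimum at the reactant end of the path, with C5-C6 at 1.55 Å (bond order 0.97). The next place to look is the middle of the stretch, again at the distance across the ring and at the order of the bond that spans it. There, at 51% of that stretch the energy is 41.0 kcal/mol, with C5-C6 at 1.98 Å (bond order 0.78).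

Where does the top of the path lie? In the calculation, the transition state lies at 63% of the stretch of the path in which the bonds change. On its position, the blind forecast that the transition state would be late does not hold: judged by how far the bond changes have come, the transition state is central. The saddle point, in which the reacting atoms form a ring of three atoms, stands for a barrier of 42.9 kcal/mol in electronic energy above the minimum at the reactant end of the path at B3LYP-D3(BJ)/def2-SVP in the gas phase. A single-point energy on the same geometries yields a barrier of 50.3 kcal/mol in electronic energy above the minimum at the reactant end of the path at ωB97M-V/def2-TZVP//B3LYP-D3(BJ)/def2-SVP in the gas phase. As to the height, the blind forecast of 45.0 kcal/mol for the barrier in electronic energy above the minimum at the reactant end of the path at B3LYP-D3(BJ)/def2-SVP in the gas phase lies 2.1 kcal/mol over the calculated value. The blind forecast that the path would run in one stage holds: the path has a single stage.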